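`COC(=O)[C:6]1=[CH:4][C@H:5]2C[C@@](C)(SC)[C@@H:8]1[O:9][C:2]2=O`

What happens to the bonds C5-C2 and C8-O9 in this reaction? Read them off the drawing: `COC(=O)[C:6]1=[CH:4][C@H:5]2C[C@@](C)(SC)[C@@H:8]1[O:9][C:2]2=O>>COC(=O)[C:6]1=[CH:8][C@](C)(SC)C[CH:5]=[CH:4]1.O=[C:2]=[O:9]`. As drawn, from left to right, this step is a retro-Diels-Alder loss of carbon dioxide from the bicyclic adduct of a 2-pyrone and an alkene.

Start on the left, with the reactant. You have a six-membered carbon ring made of C6, C4, C5, a methylene carbon, a quaternary carbon and C8. A lactone bridge links C5 and C8, the two bridgeheads. That bridge runs from C5 through the carbonyl carbon C2 to the oxygen O9, and from O9 on to C8.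

What sits at the reacting atoms? C5 and C8 carry one hydrogen each. C6 carries the methyl ester group and is double-bonded to C4, which has one hydrogen. The quaternary carbon is bonded to C8 and bears a methyl group and a methylthio group, while the methylene carbon is bonded to C5.

Which bonds go? C5-C2 breaks and C8-O9 breaks, and the whole bridge leaves as one molecule. No pair of atoms gains a bond that it lacked on the left.

What is new on the right? The bridge is now carbon dioxide: O9-C2 rises to a double bond, and C2 bears its two oxygens and nothing else. The carbon ring is now a cyclohexadiene: C5-C4 and C6-C8 rise to double bonds, and C4-C6 drops to a single bond between them.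

On geometries from B3LYP-D3(BJ)/def2-SVP throughout: electronic energies in the gas phase, with barriers from the reactant at its lowest located minimum. -0.4 kcal/mol: by so much this step's barrier moves from M06-2X/def2-TZVP, 38.0 kcal/mol, to ωB97M-V/def2-TZVP, 37.6 kcal/mol. The 244 steps of its class computed alike show -0.5 kcal/mol in the median for that change, eight of ten between -0.7 kcal/mol and -0.2 kcal/mol: this step lies inside that span. With the median of the class added, the barrier at M06-2X/def2-TZVP met the one at ωB97M-V/def2-TZVP within 0.3 kcal/mol in eight of ten or more of the counted steps; the same sum and allowance serve for a next step computed alike. Taken as it is, this step's barrier at M06-2X/def2-TZVP misses the one at ωB97M-V/def2-TZVP by 0.4 kcal/mol; with the median added the sum reads 37.5 kcal/mol and misses by 0.1 kcal/mol: within the allowance. This step is one of the 244 steps counted.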